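`CC(C)/[C:4](C)=[S+:6]/[O-:3].CC(=O)[C:9]#[CH:8]`

Start with what the drawing alone can vouch for. C4 carries a methyl and an isopropyl group and stands double-bonded to S6, which carries O3; S6 has a formal positive charge and O3 a formal negative one. In the other molecule, C9 carries an acetyl group and is triple-bonded to C8, which bears a hydrogen. The step as drawn runs `CC(C)/[C:4](C)=[S+:6]/[O-:3].CC(=O)[C:9]#[CH:8]>>CC(=O)[C:9]1=[CH:8][O:3][S:6][C@:4]1(C)C(C)C`.

The step drawn here, read from left to right, is a 1,3-dipolar cycloaddition of a sulfine (a thiocarbonyl oxide) to an alkyne.

The drawn product settles what must change. C4-C9 forms and O3-C8 forms, closing a five-membered ring of C4, S6, O3, C8 and C9; C4-S6 drops to a single bond and C9-C8 drops to a double bond.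

What could be said of the cost before any calculation? The forecaster reasoned that the acetyl group would lower the empty orbital of the alkyne and bring the barrier under that of an unactivated alkyne. It expected a cost against that from bringing C4 with its two groups onto the substituted carbon C9. It concluded that the barrier would come from a balance of the two.

And the end point? The forecaster reasoned that two new single bonds would replace two pi bonds. It thought the C4-C9 bond would be strong and the O3-C8 bond ordinary. It expected the weak sulfur-oxygen single bond and the quaternary carbon to count against the product. It concluded that the step would be clearly exothermic.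

What convention do the energies carry? What follows is electronic energy at ωB97M-V/def2-TZVP on geometries from B3LYP-D3(BJ)/def2-SVP in the gas phase wherever nothing else is named, with each barrier counted from the separated molecules.

How high is the saddle point? The calculation has a barrier in electronic energy above the separated molecules at ωB97M-V/def2-TZVP//B3LYP-D3(BJ)/def2-SVP in the gas phase that comes to 18.1 kcal/mol.

The blind forecast of 17.0 kcal/mol for the barrier in electronic energy above the separated molecules at ωB97M-V/def2-TZVP//B3LYP-D3(BJ)/def2-SVP in the gas phase lies 1.1 kcal/mol under the calculated value and counts as a hit.

Does a bare electronic energy describe a molecule that vibrates? Zero-point energy is the vibrational energy a molecule retains at its lowest level. Counted with it, the saddle point shows a barrier in electronic energy with zero-point energy above the separated molecules at ωB97M-V/def2-TZVP//B3LYP-D3(BJ)/def2-SVP in the gas phase that comes to 19.5 kcal/mol.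

What about thermal terms? Enthalpy yields a barrier in enthalpy above the separated molecules at ωB97M-V/def2-TZVP//B3LYP-D3(BJ)/def2-SVP in the gas phase that comes to 18.6 kcal/mol.

The next thing to ask for is free energy, and here the calculation arrives at a barrier in free energy (harmonic, 1 atm) above the separated molecules at ωB97M-V/def2-TZVP//B3LYP-D3(BJ)/def2-SVP in the gas phase that comes to 33.4 kcal/mol.

How much hangs on the treatment of the low modes? The Grimme treatment yields a barrier in free energy (low modes after Grimme, 1 atm) above the separated molecules at ωB97M-V/def2-TZVP//B3LYP-D3(BJ)/def2-SVP in the gas phase that comes to 33.8 kcal/mol.

And the standard state? The harmonic treatment now yields a barrier in free energy (harmonic, 1 M) above the separated molecules at ωB97M-V/def2-TZVP//B3LYP-D3(BJ)/def2-SVP in the gas phase that comes to 31.5 kcal/mol. The Grimme treatment yields a barrier in free energy (low modes after Grimme, 1 M) above the separated molecules at ωB97M-V/def2-TZVP//B3LYP-D3(BJ)/def2-SVP in the gas phase that comes to 31.9 kcal/mol.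

Where does the step lead? The step has a reaction energy in electronic energy between the separate, relaxed molecules of the two sides at ωB97M-V/def2-TZVP//B3LYP-D3(BJ)/def2-SVP in the gas phase that comes to -55.6 kcal/mol.

The blind forecast of -38.0 kcal/mol for the reaction energy in electronic energy between the separate, relaxed molecules of the two sides at ωB97M-V/def2-TZVP//B3LYP-D3(BJ)/def2-SVP in the gas phase lies 17.6 kcal/mol over the calculated value.

The path has a reaction energy in electronic energy between the minima at the two ends of the path at ωB97M-V/def2-TZVP//B3LYP-D3(BJ)/def2-SVP in the gas phase that comes to -49.4 kcal/mol.

The path also has a reaction energy in electronic energy between the minima at the two ends of the path at B3LYP-D3(BJ)/def2-SVP in the gas phase that comes to -58.7 kcal/mol.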